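`CC[CH:3]=[N+:8]=[N-:7].C[C:6]#[C:5]C`

The ring of atoms in which the bonds change has five members at the saddle point, C3, N8, N7, C5 and C6, and the step is `CC[CH:3]=[N+:8]=[N-:7].C[C:6]#[C:5]C>>CC[C@H:3]1[N:8]=[N:7][C:5](C)=[C:6]1C`. The step drawn here, read from left to right, is a 1,3-dipolar cycloaddition of a diazo compound to an alkyne. Reading the drawing: C3 is the diazo carbon and carries the ethyl group, N8 is the middle nitrogen, N7 the terminal one, and C5 and C6 are the two alkyne carbons, each with a methyl group. Two bonds form, C3-C6 and N7-C5. C3-N8 drops to a single bond. C6-C5 is drawn triple on the left and double on the right.

Questions for later me. How high is the barrier at the level of the geometry? What does each other level do to that number? What is the reaction energy at each of them?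

The saddle point and the minima on both sides were optimised at B3LYP-D3(BJ)/def2-SVP, and every other level in these notes is a single point on those geometries. The level is B3LYP-D3(BJ)/def2-SVP in the gas phase, the energies are given in electronic energy and a barrier is counted from the separated molecules, unless something else is named.

Shifts come before barriers, one functional after another and, within a functional, one basis set after another. To open, a level that differs from the geometry's own in both method and basis set: with B3LYP-D3(BJ)/def2-SVP as the reference, B3LYP/6-31G(d)//B3LYP-D3(BJ)/def2-SVP gives a barrier, counted from the separated molecules, that is 5.3 kcal/mol higher, in electronic energy in the gas phase. Same method, now with the geometry's basis set: with B3LYP-D3(BJ)/def2-SVP as the reference, B3LYP/def2-SVP//B3LYP-D3(BJ)/def2-SVP gives a barrier, counted from the separated molecules, that is 6.9 kcal/mol higher, in electronic energy in the gas phase. Next, the geometry's own method with the other basis set: with B3LYP-D3(BJ)/def2-SVP as the reference, B3LYP-D3(BJ)/6-31G(d)//B3LYP-D3(BJ)/def2-SVP gives a barrier, counted from the separated molecules, that is 1.5 kcal/mol lower, in electronic energy in the gas phase. Then a different functional with a different basis set: with B3LYP-D3(BJ)/def2-SVP as the reference, M06-2X/6-311+G(d,p)//B3LYP-D3(BJ)/def2-SVP gives a barrier, counted from the separated molecules, that is 3.0 kcal/mol higher, in electronic energy in the gas phase. One more such pair closes the set: with B3LYP-D3(BJ)/def2-SVP as the reference, ωB97M-V/def2-TZVP//B3LYP-D3(BJ)/def2-SVP gives a barrier, counted from the separated molecules, that is 3.3 kcal/mol higher, in electronic energy in the gas phase.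

Now the barriers themselves, in that same order, with the geometry's own level in front: the barrier in electronic energy above the separated molecules in the gas phase, always with the saddle point and the minima on both sides as optimised at B3LYP-D3(BJ)/def2-SVP, comes to 14.6 kcal/mol at B3LYP-D3(BJ)/def2-SVP, 19.9 kcal/mol at B3LYP/6-31G(d), 21.5 kcal/mol at B3LYP/def2-SVP, 13.1 kcal/mol at B3LYP-D3(BJ)/6-31G(d), 17.6 kcal/mol at M06-2X/6-311+G(d,p) and 17.9 kcal/mol at ωB97M-V/def2-TZVP.

On to the reaction energies, with the levels in the same sequence. The geometry's own level comes with a reaction energy of -55.3 kcal/mol at B3LYP-D3(BJ)/def2-SVP in the gas phase, in electronic energy, between the separate, relaxed molecules of the two sides. The opening single point of the shifts above has a reaction energy of -50.8 kcal/mol at B3LYP/6-31G(d)//B3LYP-D3(BJ)/def2-SVP in the gas phase, in electronic energy, between the separate, relaxed molecules of the two sides. The second has a reaction energy of -47.2 kcal/mol at B3LYP/def2-SVP//B3LYP-D3(BJ)/def2-SVP in the gas phase, in electronic energy, between the separate, relaxed molecules of the two sides. The third carries a reaction energy of -58.9 kcal/mol at B3LYP-D3(BJ)/6-31G(d)//B3LYP-D3(BJ)/def2-SVP in the gas phase, in electronic energy, between the separate, relaxed molecules of the two sides. For the fourth, the calculation has a reaction energy of -56.1 kcal/mol at M06-2X/6-311+G(d,p)//B3LYP-D3(BJ)/def2-SVP in the gas phase, in electronic energy, between the separate, relaxed molecules of the two sides. The fifth closes the notes with a reaction energy of -58.4 kcal/mol at ωB97M-V/def2-TZVP//B3LYP-D3(BJ)/def2-SVP in the gas phase, in electronic energy, between the separate, relaxed molecules of the two sides.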